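`CC(=O)/[CH:6]=[S+:9]/[O-:5].C[C:2]#[C:8]Br`

Look at the sulfine first. What sits on its carbon, C6? An acetyl group and one hydrogen. C6 is double-bonded to S9, and S9 carries O5, with the formal positive charge on S9 and the formal negative charge on O5. Now the alkyne: what does each end carry? C2 bears a methyl group and C8 bears a bromine atom. Written out, the step is `CC(=O)/[CH:6]=[S+:9]/[O-:5].C[C:2]#[C:8]Br>>CC(=O)[C@@H:6]1[S:9][O:5][C:2](C)=[C:8]1Br`.

Which bonds change as drawn? Two bonds form, C6-C8 and O5-C2. C6-S9 drops to a single bond, and C8-C2, drawn triple on the left, is drawn double on the right. In the product, C6, S9, O5, C2 and C8 make up a five-membered ring.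

The step drawn here, read from left to right, is a 1,3-dipolar cycloaddition of a sulfine (a thiocarbonyl oxide) to an alkyne. This sulfine has two forms, and this step starts from the one with the larger group on carbon across from the oxygen; its barrier and reaction energy count from that form alone.

Where do the structures of the calculation come from? The saddle point and the minima on both sides were optimised at B3LYP-D3(BJ)/def2-SVP, and every other level is a single point on those geometries. That leaves you two questions. How far does each change of level shift the barrier? And how high is the barrier at each level? The level is B3LYP-D3(BJ)/def2-SVP in the gas phase, the energies are given in electronic energy and a barrier is counted from the separated molecules, unless something else is named.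

Take the shifts one at a time, beginning with the dispersion term. At B3LYP-D3(BJ)/def2-SVP, in electronic energy, the D3(BJ) dispersion term lowers the barrier, counted from the separated molecules, by 9.2 kcal/mol. Next, keep the dispersion term and change the basis set. With B3LYP-D3(BJ)/def2-SVP as the reference, B3LYP-D3(BJ)/6-31G(d)//B3LYP-D3(BJ)/def2-SVP moves the barrier, counted from the separated molecules, by no more than 0.1 kcal/mol, in electronic energy in the gas phase: the two values count as about the same. Now change the functional and the basis set at once. With B3LYP-D3(BJ)/def2-SVP as the reference, ωB97M-V/def2-TZVP//B3LYP-D3(BJ)/def2-SVP gives a barrier, counted from the separated molecules, that is 9.8 kcal/mol higher, in electronic energy in the gas phase.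

And the barriers themselves? On the geometries optimised at B3LYP-D3(BJ)/def2-SVP, the saddle point's and those of the minima on both sides, the barrier in electronic energy above the separated molecules in the gas phase comes to 11.4 kcal/mol at B3LYP-D3(BJ)/def2-SVP, 20.6 kcal/mol at B3LYP/def2-SVP, 11.3 kcal/mol at B3LYP-D3(BJ)/6-31G(d) and 21.2 kcal/mol at ωB97M-V/def2-TZVP.

What about the two ends of the step, the product against the separate reactants? Go through the levels in the same order as before. The geometry's own level has a -69.4 kcal/mol reaction energy between the separate, relaxed molecules of the two sides, in electronic energy at B3LYP-D3(BJ)/def2-SVP in the gas phase. Next to it stands a -59.9 kcal/mol reaction energy between the separate, relaxed molecules of the two sides, in electronic energy at B3LYP/def2-SVP//B3LYP-D3(BJ)/def2-SVP in the gas phase. The change of basis set brings a -68.1 kcal/mol reaction energy between the separate, relaxed molecules of the two sides, in electronic energy at B3LYP-D3(BJ)/6-31G(d)//B3LYP-D3(BJ)/def2-SVP in the gas phase. The remaining level brings a -59.5 kcal/mol reaction energy between the separate, relaxed molecules of the two sides, in electronic energy at ωB97M-V/def2-TZVP//B3LYP-D3(BJ)/def2-SVP in the gas phase.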